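The first thought on seeing `C1CC[S:8]CC1.C1CC1[CH2:6][F:7]>>C1CC[S+:8]([CH2:6]C2CC2)CC1.[F-:7]` is of the fluorine that has to leave. The step drawn here, read from left to right, is a bimolecular alkylation of a sulfide by an alkyl halide to a sulfonium salt. Partner A is `C1CC[S:8]CC1`, which bears S8, and partner B is `[F:7][CH2:6]C1CC1`, which bears C6 and F7. Partner A is a saturated six-membered ring with one sulfur atom in it, and partner B has a three-membered carbon ring. In partner B, C6 is bonded to F7 and to the three-membered ring. S8-C6 forms and C6-F7 breaks. Fluorine ends as an anion, and sulfur carries the formal positive charge of the product.

The forecaster judged the carbon-fluorine bond short and strong. It reasoned that fluoride, small and hard, would be among the poorest halide leaving groups. Neutral sulfur was thought to be only a moderately good nucleophile. The forecaster reasoned that the carbon-fluorine bond would have to stretch considerably before fluoride could be displaced. The forecaster also judged that the charge-separated products would be only modestly stabilized. The transition state should therefore be late. It concluded that bond breaking would be well advanced, and it expected the sulfur-carbon bond to be correspondingly well formed. The forecaster guessed one length for S8-C6 and one for C6-F7 from this reasoning. The barrier from the complex was thought to reflect a fluoride leaving group paired with a neutral sulfur nucleophile. The forecaster guessed a value for that barrier too.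

Now the optimised structures. The path opens with a C6-F7 distance of 1.42 Å at the reactant end of the path. The optimised geometry then has a C6-F7 distance of 2.12 Å at the transition state. The forecast of 1.95 Å for C6-F7 is 0.17 Å shorter than the calculated value. On the sulfur side, the same structure has an S8-C6 distance of 2.40 Å. The forecast of 2.25 Å for S8-C6 is 0.15 Å shorter than the calculated value and counts as a hit. The path ends with an S8-C6 distance of 1.84 Å at the product end of the path.

For the electronic description, bond orders are Wiberg bond orders in the IAO basis and charges are IAO charges, at B3LYP-D3(BJ)/ma-def2-SVP (with p functions on hydrogen). The saddle point carries a bond order of 0.45 for S8-C6 at the transition state and a bond order of 0.25 for C6-F7. S8-C6 stands at 48% of its change in bond order, and C6-F7 stands at 73% of its change in bond order. The two forming and breaking bonds have made 60% of their change in bond order on average. On where the saddle point stands along the path, the blind forecast that the transition state would be late holds: the transition state is late. Along the path the bonds change in one stage.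

The atoms at the reaction centre come next. Sulfur has a charge of 0.00 e on S8 at the reactant end of the path and then a charge of 0.27 e on S8 at the transition state. The attacked carbon has a charge of 0.06 e on C6 at the reactant end of the path and then a charge of -0.06 e on C6 at the transition state. Fluorine has a charge of -0.39 e on F7 at the reactant end of the path and then a charge of -0.81 e on F7 at the transition state. Molecule by molecule, partner A has given up 0.36 e of charge at the transition state, and partner B has taken up 0.36 e of charge at the transition state.

Which pair of frontier orbitals lies closer? Partner A has the HOMO of partner A at -6.2 eV at B3LYP-D3(BJ)/ma-def2-SVP (with p functions on hydrogen) and the LUMO of partner A at 0.4 eV at B3LYP-D3(BJ)/ma-def2-SVP (with p functions on hydrogen). Partner B has the HOMO of partner B at -8.1 eV at B3LYP-D3(BJ)/ma-def2-SVP (with p functions on hydrogen) and the LUMO of partner B at 0.4 eV at B3LYP-D3(BJ)/ma-def2-SVP (with p functions on hydrogen). The gap from the HOMO of partner A to the LUMO of partner B at B3LYP-D3(BJ)/ma-def2-SVP (with p functions on hydrogen), 6.6 eV, is smaller than the gap from the HOMO of partner B to the LUMO of partner A at B3LYP-D3(BJ)/ma-def2-SVP (with p functions on hydrogen), 8.5 eV.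

Energies enter with the price of reshaping the two partners. Energies are given in free energy (low modes after Grimme, 1 M) at ωB97M-V/def2-TZVP//B3LYP-D3(BJ)/ma-def2-SVP (with p functions on hydrogen) in a conductor-like polarizable continuum model of acetonitrile, unless something else is named, and a barrier is counted from the complex of the two partners; the geometries were optimised in that medium too. The electronic distortion energy of partner A at B3LYP-D3(BJ)/ma-def2-SVP (with p functions on hydrogen) in a conductor-like polarizable continuum model of acetonitrile, 0.1 kcal/mol, is smaller than that of partner B, 37.9 kcal/mol. Against this distortion stands an electronic interaction energy of -13.3 kcal/mol between the two distorted partners at the transition state at B3LYP-D3(BJ)/ma-def2-SVP (with p functions on hydrogen) in a conductor-like polarizable continuum model of acetonitrile.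

The step as a whole carries a 12.5 kcal/mol reaction energy in free energy (low modes after Grimme, 1 M) between the minima at the two ends of the path at ωB97M-V/def2-TZVP//B3LYP-D3(BJ)/ma-def2-SVP (with p functions on hydrogen) in a conductor-like polarizable continuum model of acetonitrile.

The last question is how high the saddle point stands in the calculation across several functionals. With the saddle point and the minima on both sides kept as optimised at B3LYP-D3(BJ)/ma-def2-SVP (with p functions on hydrogen), the barrier in free energy (low modes after Grimme, 1 M) above the complex of the two partners in a conductor-like polarizable continuum model of acetonitrile comes to 27.7 kcal/mol at B3LYP-D3(BJ)/ma-def2-SVP (with p functions on hydrogen), 29.8 kcal/mol at B3LYP-D3(BJ)/def2-TZVP, 38.4 kcal/mol at M06-2X/def2-TZVP, 36.7 kcal/mol at ωB97X-D/def2-TZVP and 36.4 kcal/mol at ωB97M-V/def2-TZVP. The blind forecast of 31.0 kcal/mol for the barrier in free energy (low modes after Grimme, 1 M) above the complex of the two partners at ωB97M-V/def2-TZVP//B3LYP-D3(BJ)/ma-def2-SVP (with p functions on hydrogen) in a conductor-like polarizable continuum model of acetonitrile lies 5.4 kcal/mol under the calculated value.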